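`[BH3-:1][NH3+:3].N#Cc1ccc(C[CH:9]=[O:4])cc1`

H3-O4 and H1-C9 have to be made, H3-N3 and B1-H1 have to be broken, and C9-O4 drops to a single bond in the overall change `[BH3-:1][NH3+:3].N#Cc1ccc(C[CH:9]=[O:4])cc1>>[BH2:1][NH2:3].N#Cc1ccc(C[CH2:9][OH:4])cc1`. The hydrogen source is ammonia borane, `[BH3-:1][NH3+:3]`. Boron B1 and nitrogen N3 are joined to each other, with a formal negative charge drawn on B1 and a formal positive charge on N3. The two charges cancel, and the molecule is neutral overall. B1 carries three hydrogens, of which H1 is the one that moves, and N3 carries three, of which H3 is the one that moves.

The partner is an aldehyde, `N#Cc1ccc(C[CH:9]=[O:4])cc1`. The carbonyl carbon C9 carries O4, one hydrogen of its own and a methylene group. That methylene group joins C9 to a benzene ring, and the ring has a cyano group in the para position. The cyano group keeps its triple bond between carbon and nitrogen on both sides of the equation.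

On the organic side the product is a primary alcohol, `N#Cc1ccc(C[CH2:9][OH:4])cc1`. C9 now holds two hydrogens, the former H1 and the one it started with, and O4 is a hydroxyl oxygen carrying the former H3. The methylene group, the benzene ring and the cyano group all come through in the same places, with the para arrangement unchanged. On the other side the product is aminoborane, `[BH2:1][NH2:3]`. B1 and N3 are still joined to each other, each keeps two hydrogens, and neither is drawn with a formal charge.

As drawn, this reaction is a transfer of two hydrogens from an amine borane to a carbonyl group; a card of that class is counted over 43 such reactions that we have computed ourselves, each with a path that joins its two ends; all of them pair ammonia borane or an amine borane with an aliphatic aldehyde; the card was counted without this reaction, of which the same holds. A barrier counts from the separated molecules; all energies are electronic, at ωB97M-V/def2-TZVP//B3LYP-D3(BJ)/def2-SVP in the gas phase. On the card the middle eight tenths of the barriers run from 0.8 kcal/mol to 5.4 kcal/mol, around a median of 2.9 kcal/mol: that median is the estimate for this reaction. With each member left out in turn, the median of the others misses its barrier by 1.8 kcal/mol on the mean and comes within two kcal/mol for 65% of them. This reaction's barrier from the calculation itself is 0.9 kcal/mol. This barrier lies at the lower edge of the span in which eight of ten of the card's barriers lie. At 2.0 kcal/mol too high, the estimate's miss is about as large as the card's mean error of 1.8 kcal/mol. At the saddle point, for H3-O4 the card's middle eight tenths run from 1.33 Å to 1.41 Å; the median of all, 1.38 Å, is the estimate; the calculated length, 1.39 Å, lies 0.01 Å from it; for H1-C9 the card's middle eight tenths run from 1.36 Å to 1.42 Å; the median of all, 1.39 Å, is the estimate; the calculated length, 1.38 Å, lies 0.01 Å from it; for H3-N3 the card's middle eight tenths run from 1.13 Å to 1.16 Å; the median of all, 1.14 Å, is the estimate; the calculated length, 1.14 Å, lies 0.00 Å from it; for B1-H1 the card's middle eight tenths run from 1.35 Å to 1.38 Å; the median of all, 1.37 Å, is the estimate; the calculated length, 1.38 Å, lies 0.01 Å from it. Estimate and calculation alike have the two forming bonds equally long to within 0.03 Å. The saddle point is early, judged by how far the bond changes have come.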